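Bonds to make and break, reading off `CCC(=O)C[c:1]1[n:4][n:8][n:5](C)[n:6]1>>CCC(=O)C[C:1]#[N+:6][N-:5]C.[N:4]#[N:8]`: C1-N4 and N5-N8 break, and the drawing has no bond forming between a fresh pair of atoms. As drawn, from left to right, this step is a loss of dinitrogen from a 2-substituted tetrazole to a nitrile imine. On the left stands one neutral molecule, a five-membered ring of one carbon and four nitrogens with a ketone side chain. Going round from C1, the ring runs through N4, N8, N5 and N6, and N6 closes back onto C1. C1 is the one ring carbon; it carries a methylene group, and that methylene is joined to the ketone carbonyl, whose other side bears an ethyl group. N5 carries a methyl group, and it is the one ring nitrogen with a substituent. On the right stand two molecules. One is dinitrogen, made of N4 and N8, now joined by a triple bond. The other is the nitrile imine, an open chain: the ketone side chain on C1, then C1 triple-bonded to N6, then N5 with its methyl group. N6 bears the formal positive charge, N5 the formal negative charge. The ring is gone on the right. The geometries come from B3LYP-D3(BJ)/def2-SVP and stay the same at both levels; a reaction energy is the difference between the separate, relaxed molecules of the two sides; the energies are electronic, in the gas phase. This step's reaction energy is 27.8 kcal/mol at B3LYP-D3(BJ)/def2-SVP and 20.7 kcal/mol at B3LYP-D3(BJ)/def2-TZVP: the reaction energy shifts by -7.1 kcal/mol. Over 274 counted steps of this class, shifts run from -7.6 kcal/mol to -6.4 kcal/mol in eight cases of ten, with a median of -7.1 kcal/mol; this step, one of those counted, lies inside that span. Given a further step of the class, take 7.1 kcal/mol off the value at B3LYP-D3(BJ)/def2-SVP, and the result estimates its reaction energy at B3LYP-D3(BJ)/def2-TZVP, with a margin of 0.7 kcal/mol, that span's farthest reach from its median; the margin is on the shift between the two levels alone, not on how accurate either level is. Worked on this step, 27.8 kcal/mol less 7.1 kcal/mol makes 20.7 kcal/mol: the value at B3LYP-D3(BJ)/def2-TZVP, to the tenth.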